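`COC(=O)[C:4]1=[C:1](O[Si](C)(C)C)[O:2][C:8](=[O:5])[C:3]1=[O:7]`

A: The five-membered ring carries a silyloxy group on C1 and an ester group on C4, and O2 links C1 to the carbonyl carbon C8, which is joined to the second carbonyl carbon C3: `COC(=O)[C:4]1=[C:1](O[Si](C)(C)C)[O:2][C:8](=[O:5])[C:3]1=[O:7]>>COC(=O)[C:4]([C:1](O[Si](C)(C)C)=[O:2])=[C:3]=[O:7].[C-:8]#[O+:5]`. The step drawn here, read from left to right, is a loss of carbon monoxide from a furan-2,3-dione to an alpha-oxoketene.

B: Which bonds are drawn as changing?

A: O2-C8 and C8-C3 break, so C8 leaves with O5 as carbon monoxide. O2-C1 rises to a double bond, C3-C4 rises to a double bond, C8-O5 rises to a triple bond, and C4-C1 drops to a single bond. O7 stays on C3, and the silyl group stays on the oxygen at C1.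

B: What would one expect from the structures alone?

A: The forecaster reasoned that C8-C3 would be the weakest ring bond, since both its ends would be electron-poor carbonyl carbons. It reasoned that C8-C3 would stretch first. O2-C8 would lengthen only once C8-C3 was largely gone.

B: And the shape of the path?

A: That sequence should show as two stages within a single barrier, and the transition state should sit midway.

B: The height?

A: The forecaster argued that a strong carbon-carbon bond would have to break, and it thought carbon monoxide would be a good leaving fragment. Both should weigh on the barrier.

B: Then follow the path.

A: For the path, unless something else is named, an energy here is an electronic energy at B3LYP-D3(BJ)/def2-SVP in the gas phase, and a barrier is counted from the minimum at the reactant end of the path. For the bonds, by bond order is meant the Wiberg bond order in the IAO basis, by charge the IAO charge.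

B: How do O2-C8 and C8-C3 stand around C8 near the start of the stretch?

A: At 2% of the stretch of the path in which the bonds change the electronic energy at B3LYP-D3(BJ)/def2-SVP in the gas phase is 3.8 kcal/mol above the minimum at the reactant end of the path, with O2-C8 at 1.49 Å (bond order 0.83), C8-C3 at 1.61 Å (0.84).

B: Where does the transition state lie?

A: The transition state lies at 46% of the stretch of the path in which the bonds change. The blind forecast that the transition state would be central does not hold: judged by how far the bond changes have come at the transition state, 66% on average (under 40% early, over 60% late), the transition state is late; the per cent of the stretch says where it lies on the way, which is another measure.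

B: How high is it?

A: The climb comes out as a 21.8 kcal/mol barrier in electronic energy above the minimum at the reactant end of the path at ωB97M-V/def2-TZVP//B3LYP-D3(BJ)/def2-SVP in the gas phase, next to a 22.6 kcal/mol barrier in electronic energy above the minimum at the reactant end of the path at B3LYP-D3(BJ)/def2-SVP in the gas phase. The blind forecast of 30.0 kcal/mol for the barrier in electronic energy above the minimum at the reactant end of the path at B3LYP-D3(BJ)/def2-SVP in the gas phase was 7.4 kcal/mol too high.

B: Do O2-C8 and C8-C3 change in one go or in turn?

A: O2-C8 reaches half of its change at 25% of the stretch of the path in which the bonds change, and C8-C3 reaches half of its change at 41% of that stretch. Regarding the sequence, the blind forecast that C8-C3 would change before O2-C8 along the path does not hold: along the path C8-C3 lags behind O2-C8. The forecast that the path would run in two stages does not hold: along the path the bonds change in one stage.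

B: And O2-C8 and C8-C3 at the close of the stretch?

A: At 100% of the stretch of the path in which the bonds change the electronic energy at B3LYP-D3(BJ)/def2-SVP in the gas phase is 16.4 kcal/mol above the minimum at the reactant end of the path, with O2-C8 at 2.48 Å (bond order 0.07), C8-C3 at 2.72 Å (0.04). At 100% of that stretch the path is not yet at its end: the energy there lies 7.2 kcal/mol above the minimum at the product end of the path. The calculation gives a reaction energy of 9.2 kcal/mol in electronic energy between the minima at the two ends of the path at B3LYP-D3(BJ)/def2-SVP in the gas phase.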